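The bonds at stake in `c1coc([C@@H:9]2[CH:4]=[CH:2][S:3]2)c1>>c1coc(/[CH:9]=[CH:4]/[CH:2]=[S:3])c1` can be read from the labels: S3-C9 breaks, and no bond forms between atoms that were apart. The other changes lie along the chain of atoms: C4-C9 rises to a double bond, S3-C2 rises to a double bond, and C2-C4 drops to a single bond. The reactant as drawn holds a ring of four atoms, three carbons and one sulfur, and a furan ring stands on one of those carbons. That carbon is C9. In the product an open chain runs from the furan ring through C9, C4 and C2 to S3. As drawn, from left to right, this step is a four-electron ring opening of a 2H-thiete.

The saddle point and the minima on both sides were optimised at B3LYP-D3(BJ)/def2-SVP in the gas phase. Every other level discussed here is a single point on those geometries. How high does the saddle point stand at the geometry's own level? How far does that barrier differ at each of the other levels? And what reaction energy does each level give? Unless something else is named, an energy here is an electronic energy at B3LYP-D3(BJ)/def2-SVP in the gas phase and a barrier is counted from the reactant at its lowest located minimum.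

The shifts come first, taken one functional after another and, within a functional, one basis set after another. First in the series, with B3LYP-D3(BJ)/def2-SVP as the reference, M06-2X/6-31G(d)//B3LYP-D3(BJ)/def2-SVP gives a barrier, counted from the reactant at its lowest located minimum, that is 6.3 kcal/mol higher, in electronic energy in the gas phase. Second, with B3LYP-D3(BJ)/def2-SVP as the reference, M06-2X/6-311+G(d,p)//B3LYP-D3(BJ)/def2-SVP gives a barrier, counted from the reactant at its lowest located minimum, that is 6.8 kcal/mol higher, in electronic energy in the gas phase. Third, with B3LYP-D3(BJ)/def2-SVP as the reference, M06-2X/def2-TZVP//B3LYP-D3(BJ)/def2-SVP gives a barrier, counted from the reactant at its lowest located minimum, that is 7.6 kcal/mol higher, in electronic energy in the gas phase. Fourth and last, with B3LYP-D3(BJ)/def2-SVP as the reference, ωB97X-D/def2-TZVP//B3LYP-D3(BJ)/def2-SVP gives a barrier, counted from the reactant at its lowest located minimum, that is 7.7 kcal/mol higher, in electronic energy in the gas phase.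

Now the barriers themselves, in the same sequence. The reference for all of these shifts is a barrier of 11.7 kcal/mol in electronic energy above the reactant at its lowest located minimum at B3LYP-D3(BJ)/def2-SVP in the gas phase. The first level of the series then gives a barrier of 18.0 kcal/mol in electronic energy above the reactant at its lowest located minimum at M06-2X/6-31G(d)//B3LYP-D3(BJ)/def2-SVP in the gas phase. The second gives a barrier of 18.5 kcal/mol in electronic energy above the reactant at its lowest located minimum at M06-2X/6-311+G(d,p)//B3LYP-D3(BJ)/def2-SVP in the gas phase. The third gives a barrier of 19.3 kcal/mol in electronic energy above the reactant at its lowest located minimum at M06-2X/def2-TZVP//B3LYP-D3(BJ)/def2-SVP in the gas phase. The fourth gives a barrier of 19.4 kcal/mol in electronic energy above the reactant at its lowest located minimum at ωB97X-D/def2-TZVP//B3LYP-D3(BJ)/def2-SVP in the gas phase.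

The product end of the path remains, and the sequence stays as it was. The step opens this series with a reaction energy of -17.7 kcal/mol in electronic energy between the reactant and the product, each at its lowest located minimum at B3LYP-D3(BJ)/def2-SVP in the gas phase. Next comes a reaction energy of -13.3 kcal/mol in electronic energy between the reactant and the product, each at its lowest located minimum at M06-2X/6-31G(d)//B3LYP-D3(BJ)/def2-SVP in the gas phase. The entry after it is a reaction energy of -12.2 kcal/mol in electronic energy between the reactant and the product, each at its lowest located minimum at M06-2X/6-311+G(d,p)//B3LYP-D3(BJ)/def2-SVP in the gas phase. The calculation then gives a reaction energy of -11.7 kcal/mol in electronic energy between the reactant and the product, each at its lowest located minimum at M06-2X/def2-TZVP//B3LYP-D3(BJ)/def2-SVP in the gas phase. The series closes with a reaction energy of -10.8 kcal/mol in electronic energy between the reactant and the product, each at its lowest located minimum at ωB97X-D/def2-TZVP//B3LYP-D3(BJ)/def2-SVP in the gas phase.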